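A blind forecaster could see the structures, the changing bonds, the level and the medium, and it could see no number of the calculation. The reaction as drawn is `C1CC1[C:7]#[N+:2][O-:9].O=C/[CH:1]=[CH:6]/c1ccco1>>O=C[C@H:1]1[O:9][N:2]=[C:7](C2CC2)[C@@H:6]1c1ccco1`. The step drawn here, read from left to right, is a 1,3-dipolar cycloaddition of a nitrile oxide to an alkene. Partner A is `[O-:9][N+:2]#[C:7]C1CC1`, which bears N2, C7 and O9, and partner B is `O=C/[CH:1]=[CH:6]/c1ccco1`, which bears C1 and C6.

In partner A a cyclopropyl ring hangs on C7, and C7 is triple-bonded to N2, which in turn carries O9. N2 bears the formal positive charge and O9 the formal negative charge. In partner B a double bond joins C1 and C6, C1 carries the aldehyde group and C6 carries the furan ring. Two bonds form, C7-C6 and O9-C1, and a five-membered ring closes through C1, O9, N2, C7 and C6. C6-C1 drops to a single bond and C7-N2 drops to a double bond. The aldehyde group, the furan ring and the cyclopropyl ring stay as drawn, now as substituents on the new ring.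

The forecaster reasoned that the carbonyl group would polarize the alkene. It expected C7-C6 to be the shorter forming bond at the transition state and O9-C1 to be somewhat longer. The forecaster judged that the cyclopropyl group on C7 would neither strongly raise nor lower the barrier. The forecaster thought that the electronic match between the dipole and the alkene would lower the barrier further. A single figure for the barrier was guessed from these two judgements. An early transition state was expected, with the forming bonds still long and the ring far from closed.

The calculation locates a saddle point with a single imaginary frequency of 431i cm-1, and the path has a single stage. At this saddle point the reacting atoms form a ring of five atoms. Its shape is s-cis: the carbonyl group on C1 has its oxygen on the same side of its bond to C1 as the double bond C6-C1.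

The carbon-carbon contact in the optimised structure shows C7-C6 measuring 2.06 Å at the transition state; the forecast of 2.20 Å for C7-C6 came out 0.14 Å too long, which counts as a hit. Across the ring, the carbon-oxygen contact shows O9-C1 measuring 2.28 Å; the forecast of 2.45 Å for O9-C1 came out 0.17 Å too long. The closed ring has C7-C6 measuring 1.53 Å at the product end of the path and O9-C1 measuring 1.44 Å.

How far have the bonds come? The charges are IAO charges and the bond orders are of Wiberg's kind, in the IAO basis, at B3LYP-D3(BJ)/def2-SVP. For the two new bonds, the bond order of O9-C1 at the transition state, 0.23, is smaller than that of C7-C6, 0.38. The three bonds of the old framework carry a C7-N2 bond order of 2.03 at the transition state, a C6-C1 bond order of 1.43 and an O9-N2 bond order of 1.39. Counted as progress, C7-C6 has made 39% of its change in bond order, and O9-C1 has made 25% of its change in bond order. On average the two forming bonds stand at 32% of their change in bond order, and the calculation assigns a synchronicity of 0.77 at the transition state. Along the path C7-C6 changes before O9-C1. Of the stretching of the two forming bonds in the imaginary mode, C7-C6 makes up 72%. As for the position of the saddle point along the path, the blind forecast that the transition state would be early holds: the saddle point is early.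

What happens to the charge? Between the partners, partner A has given up 0.05 e of charge at the transition state, and partner B has taken up 0.05 e of charge at the transition state. On partner A the path runs from O9 with a charge of -0.39 e at the reactant end of the path to O9 with a charge of -0.30 e at the transition state. On partner B it runs from C6 with a charge of -0.09 e at the reactant end of the path to C6 with a charge of -0.14 e at the transition state. The orbitals of the separate partners belong here too: the calculation places the HOMO of partner A at -6.5 eV at B3LYP-D3(BJ)/def2-SVP and the LUMO of partner B at -2.3 eV at B3LYP-D3(BJ)/def2-SVP. Partner B has the HOMO of partner B at -6.3 eV at B3LYP-D3(BJ)/def2-SVP, and partner A has the LUMO of partner A at 0.4 eV at B3LYP-D3(BJ)/def2-SVP. The gap from the HOMO of partner A to the LUMO of partner B at B3LYP-D3(BJ)/def2-SVP, 4.2 eV, is smaller than the gap from the HOMO of partner B to the LUMO of partner A at B3LYP-D3(BJ)/def2-SVP, 6.7 eV.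

The energetics remain. Here the level is ωB97M-V/def2-TZVP//B3LYP-D3(BJ)/def2-SVP in the gas phase, energies are told in electronic energy and a barrier is measured from the separated molecules, save where something else is named. The whole step carries a reaction energy of -41.6 kcal/mol between the separate, relaxed molecules of the two sides, in electronic energy at ωB97M-V/def2-TZVP//B3LYP-D3(BJ)/def2-SVP in the gas phase. The surroundings enter next. The barrier, counted from the separated molecules, rises by 3.3 kcal/mol on the way from the gas phase into the SMD (solvation model based on density) continuum model of toluene, at B3LYP-D3(BJ)/def2-SVP, in electronic energy. The barrier, counted from the separated molecules, rises by 4.3 kcal/mol on the way from the gas phase into the SMD (solvation model based on density) continuum model of acetonitrile, at B3LYP-D3(BJ)/def2-SVP, in electronic energy. The height of the saddle point in the gas phase depends on the method applied to the same geometries. With the saddle point and the minima on both sides kept as optimised at B3LYP-D3(BJ)/def2-SVP, the barrier in electronic energy above the separated molecules in the gas phase comes to 7.7 kcal/mol at B3LYP-D3(BJ)/def2-SVP, 15.7 kcal/mol at B3LYP/6-31G(d), 7.3 kcal/mol at PBE0-D3(BJ)/def2-SVP, 15.0 kcal/mol at ωB97X-D/def2-TZVP and 11.8 kcal/mol at ωB97M-V/def2-TZVP. The blind forecast of 10.0 kcal/mol for the barrier in electronic energy above the separated molecules at ωB97M-V/def2-TZVP//B3LYP-D3(BJ)/def2-SVP in the gas phase came out 1.8 kcal/mol too low, which counts as a hit.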